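Which bonds have to be made and broken in `C[Se@@:6](=[O:2])[C:4](C)(CC1CC1)[CH3:9]>>C[Se:6][OH:2].C[C:4](CC1CC1)=[CH2:9]`?

The step drawn here, read from left to right, is a selenoxide syn elimination.

H9-O2 has to be made, and H9-C9 and C4-Se6 have to be broken. The reactant is a selenoxide: Se6 bears a methyl group, O2 and C4. Its configuration at Se6 is drawn as defined. C4 bears Se6, a methyl group, C9 and a cyclopropylmethyl group, whose ring has three carbon atoms. C9 is a methyl carbon, and H9 is one of its three hydrogens. H9 passes from C9 to O2, Se6 leaves C4, and C9-C4 rises to a double bond. The selenium-oxygen bond is drawn double in the reactant and single in the product `C[Se:6][OH:2]`, where O2 bears the former H9. The second product is the alkene `[CH2:9]=[C:4](C)CC1CC1`, with C9 as its terminal methylene carbon.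

No structure was relaxed in a solvent model: each such model acts on the gas-phase geometries as they are; a barrier is counted from the reactant at its lowest located minimum; the barriers told here are electronic energies, all at B3LYP-D3(BJ)/def2-SVP. In a conductor-like polarizable continuum model of acetonitrile this step's barrier is 21.0 kcal/mol; in the SMD (solvation model based on density) continuum model of acetonitrile it is 20.3 kcal/mol, a shift of -0.7 kcal/mol with the change of model. Looking at all 148 counted steps of this class, the same change of model shifts the barrier by -0.4 kcal/mol in the median, and by -0.7 kcal/mol to -0.1 kcal/mol in eight of ten; this step is one of the counted; it lies at the lower edge of that span. With a further step of the class in view, take 0.4 kcal/mol off its barrier in the conductor-like model of acetonitrile to estimate the one in the SMD model of acetonitrile, in most cases within 0.3 kcal/mol, the farthest that the span runs from its median; the margin speaks of the shift alone and leaves open whether either model is right; at 0.3 kcal/mol the margin is over half of the median's 0.4 kcal/mol: the rule says which way the barrier shifts rather than how far. Worked through for this step, 21.0 kcal/mol less 0.4 kcal/mol equals 20.6 kcal/mol, while the SMD model of acetonitrile gives 20.3 kcal/mol, and that leaves 0.3 kcal/mol, inside the margin; without the 0.4 kcal/mol of the rule the gap is 0.7 kcal/mol.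

How often such an estimate holds was counted on some computed cases of the class; for further cases it may hold less often.

On the same geometries the more reliable ωB97M-V/def2-TZVP puts this step's gas-phase barrier 7.7 kcal/mol higher than B3LYP-D3(BJ)/def2-SVP does.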